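Which bonds have to be made and broken, and between which labelled atoms, in `C[C:3]([CH:5]=[CH2:8])=[CH2:7].C[CH:6]=[S:4]>>C[C:3]1=[CH:5][CH2:8][C@@H:6](C)[S:4][CH2:7]1`? The step drawn here, read from left to right, is a hetero-Diels-Alder reaction of a diene with a thiocarbonyl compound.

On the left you have two molecules. The diene is a chain of four carbons, C7, C3, C5 and C8, with double bonds at C3-C7 and C8-C5 and a methyl group on C3. The thiocarbonyl compound has its double bond at C6-S4, and C6 carries a methyl group and a hydrogen. What is new on the right? C8-C6 forms, and C7-S4 forms. Does any bond break outright? None does. C3-C7, C8-C5 and C6-S4 each drop to a single bond, and C5-C3 rises to a double bond. The product you get is a six-membered ring of five carbons and one sulfur, with a methyl group on C3 and another on C6. C6 is now a stereocentre, drawn with one configuration.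

The geometries come from B3LYP-D3(BJ)/def2-SVP and stay the same at both levels; by reaction energy is meant the difference between the separate, relaxed molecules of the two sides; electronic energies in the gas phase are used throughout. From M06-2X/def2-TZVP to ωB97M-V/def2-TZVP this step's reaction energy goes from -42.3 kcal/mol to -43.5 kcal/mol; the shift is -1.2 kcal/mol. Among the 160 steps counted for this class, the same change of level shifts the reaction energy by -2.8 kcal/mol in the median, by -4.3 kcal/mol to -1.4 kcal/mol in eight of ten; among those counted, this step lies over that span. Given a further step of the class, take 2.8 kcal/mol off the value at M06-2X/def2-TZVP, and the result estimates that step's reaction energy at ωB97M-V/def2-TZVP; 1.5 kcal/mol is the margin, that span's farthest reach from its median; that margin is on the change of level alone; the margin, 1.5 kcal/mol, is more than half of the median's 2.8 kcal/mol: the rule tells which way the reaction energy shifts rather than by how much. Worked on this step, -42.3 kcal/mol less 2.8 kcal/mol makes -45.1 kcal/mol; the value computed at ωB97M-V/def2-TZVP is -43.5 kcal/mol; the difference, 1.6 kcal/mol, is outside the margin; without the median shift the two values lie 1.2 kcal/mol apart: on this step the rule widens the gap.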